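Two bonds have to be made in `[F:2][C:3][F:6].CC(C)(c1ccc(Br)cc1)[C:5]#[CH:9]>>CC(C)(c1ccc(Br)cc1)[C:5]1=[CH:9][C@:3]1([F:2])[F:6]`: C3-C9 and C3-C5. Both run from the same atom, C3, and none of the bonds drawn on the left is broken outright. C3 is the carbene carbon, and on the left it carries F2 and F6 and nothing else. On the right it has four neighbours: F2, F6, C5 and C9. C5 and C9 are the two carbons of the alkyne. C9 is the terminal one and bears the hydrogen, while C5 is joined to a quaternary carbon that holds two methyl groups and a para-bromophenyl ring. The bond C9-C5 is drawn triple on the left and double on the right. The bromine stays on its aromatic ring and the two methyl groups stay on the quaternary carbon, on both sides of the arrow. The product holds a three-membered ring, with the two fluorines on one corner and the quaternary carbon attached to another corner. As drawn, from left to right, this step is an addition of a singlet carbene to an alkyne (a cyclopropene forms).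

Two conventions come next, ahead of any number. Unless something else is named, an energy here is an electronic energy at B3LYP-D3(BJ)/def2-SVP in the gas phase, and a barrier is counted from the complex of the two partners. The charges are IAO charges and the bond orders are of Wiberg's kind, in the IAO basis.

Take the distances from C3 to C9 and to C5: at 3% of the stretch of the path in which the bonds change the electronic energy at B3LYP-D3(BJ)/def2-SVP in the gas phase is 3.2 kcal/mol above the complex of the two partners, with C3-C9 at 2.86 Å (bond order 0.07), C3-C5 at 2.55 Å (0.07).

Now the saddle point. Where does the transition state lie? The transition state lies at 38% of the stretch of the path in which the bonds change. How high does the energy stand there? The calculation gives an 8.6 kcal/mol barrier in electronic energy above the complex of the two partners at B3LYP-D3(BJ)/def2-SVP in the gas phase. Beside it stands a 14.1 kcal/mol barrier in electronic energy above the complex of the two partners at ωB97M-V/def2-TZVP//B3LYP-D3(BJ)/def2-SVP in the gas phase. How much of the bond making is done at that point? The two forming bonds have made 36% of their change in bond order at the transition state, on average: by that measure (under 40% early, over 60% late) it is early; where it lies on the way, in per cent of the stretch, is another measure. In this step, along the path the bonds change in one stage.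

Back to C3 and its two new partners, with C3-C9 and C3-C5 as the bonds to read: at 75% of the stretch of the path in which the bonds change the electronic energy at B3LYP-D3(BJ)/def2-SVP in the gas phase is 7.0 kcal/mol below the complex of the two partners, with C3-C9 at 2.09 Å (bond order 0.68), C3-C5 at 1.45 Å (1.03). The point at 75% of that stretch is not the path's end: its energy stands 47.0 kcal/mol above the minimum at the product end of the path. For this step the calculation finds a reaction energy in electronic energy between the minima at the two ends of the path at B3LYP-D3(BJ)/def2-SVP in the gas phase that comes to -54.0 kcal/mol. This step's reaction energy is better taken from ωB97M-V/def2-TZVP, which on the same geometries gives -47.9 kcal/mol.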